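I start with what the forecaster could see, and what not. It saw the two drawn structures, the list of bonds that change, the method and the medium. It saw no energy, no length, no bond order. I put myself in the same seat and read the drawings.

The reactant is `O=[C:8]1[C:5](=O)C[CH:9]=[CH:3]1`. It is a five-membered ring. C8 and C5 are neighbours, and each bears a carbonyl oxygen. A methylene carbon joins C5 to C9. C9 and C3 share the ring double bond, and C3 closes the ring back to C8.

The product is `O=[C:8]=[CH:3][C@H:9]1C[C:5]1=O`. Here C5, C9 and the methylene carbon make a three-membered ring that still carries the ketone on C5. C8 hangs outside that ring as the carbon of a ketene group.

I commit to the bond changes. C5-C8 breaks. C5-C9 forms. C9-C3 drops to a single bond. C3-C8 rises to a double bond. The reacting atoms C5, C8, C3 and C9 form a ring of four atoms at the transition state. C5 keeps its oxygen and its methylene neighbour all the way.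

Now the forecaster's line of thought. The forecaster reasoned that a cyclopropanone and a ketene are both demanding groups, so the step should cost a good deal of energy. It reasoned that a step so costly should have a transition state close in look to the product. It therefore expected the breaking bond to be long at that point, and it expected the forming bond to be fairly short. For the barrier, the forecaster thought of the price of cutting a single bond between two carbonyl carbons. It expected the developing ketene to pay some of that back, and it expected the energy of the step to be added on top.

That is the forecast. I move on to the calculation, geometry before energy.

The forming bond comes up now. The optimised saddle point has a C5-C9 distance of 1.92 Å at the transition state. The forecast of 1.90 Å for C5-C9 was 0.02 Å too short, which counts as a hit. For scale, the closed three-membered ring shows a C5-C9 distance of 1.48 Å at the product end of the path.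

I turn to the bond that opens the five-membered ring. It starts with a C5-C8 distance of 1.56 Å at the reactant end of the path. At the top of the path I find a C5-C8 distance of 2.14 Å at the transition state. On this length, the forecast of 2.20 Å for C5-C8 was 0.06 Å too long, which counts as a hit.

How far have the bonds come? One convention is needed here: the charges are IAO charges and the bond orders are of Wiberg's kind, in the IAO basis. In these terms, C5-C9 has covered 48% of the way to its product bond order at the transition state, and C5-C8 has covered 68% of the way to its product bond order. The two bonds that only change their order stand at a bond order of 1.45 for C3-C8 and a bond order of 1.25 for C9-C3. As a summary figure, on average the two forming and breaking bonds stand at 58% of their change in bond order. The same analysis yields a synchronicity of 0.83 at the transition state, and along the path the bonds change in one stage. Where on the path does the saddle point lie? The blind forecast that the transition state would be late does not hold: the transition state is central.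

I check the charges too. C8 carries a charge of 0.30 e on C8 at the reactant end of the path and then a charge of 0.35 e on C8 at the transition state. C9 carries a charge of -0.08 e on C9 at the reactant end of the path and then a charge of -0.11 e on C9 at the transition state.

Energy remains. The convention is this: unless something else is named, an energy here is an electronic energy at B3LYP-D3(BJ)/def2-SVP in the gas phase, and a barrier is counted from the minimum at the reactant end of the path. Between the two minima the calculation finds a 40.3 kcal/mol reaction energy in electronic energy between the minima at the two ends of the path at B3LYP-D3(BJ)/def2-SVP in the gas phase. The climb to the saddle point comes out as an 81.5 kcal/mol barrier in electronic energy above the minimum at the reactant end of the path at B3LYP-D3(BJ)/def2-SVP in the gas phase. The blind forecast of 48.0 kcal/mol for the barrier in electronic energy above the minimum at the reactant end of the path at B3LYP-D3(BJ)/def2-SVP in the gas phase was 33.5 kcal/mol too low.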